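What happens to the barrier of a silyl shift when the group on the receiving carbon is changed from methoxy to 2-furyl?

Start from the two starting materials as drawn. The methoxy member is `CO[C:2]1=[CH:5][CH:6]=[CH:8][C@@H:3]1[SiH3:4]` and the 2-furyl member is `[SiH3:4][C@@H:3]1[CH:8]=[CH:6][CH:5]=[C:2]1c1ccco1`. Each is a five-membered carbon ring with two ring double bonds, and each carries a silyl group on its one saturated ring carbon. That carbon is C3, and the varied group stands on its neighbour, C2. In the one step, Si4-C2 forms and Si4-C3 breaks, with the silyl group moving across to the carbon that holds the varied group. Around the ring, C3-C8 and C5-C6 rise to double bonds, while C2-C5 and C6-C8 drop to single bonds. The change in the structure therefore sits directly on an atom that gains a bond. The ring and the silyl group are the same in both.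

Several things are open. How high is the barrier in each member? How far has Si4 travelled at the top? Where does the step end?

Take the barrier before anything else. Unless something else is named, an energy here is an electronic energy at ωB97M-V/def2-TZVP on geometries from B3LYP-D3(BJ)/def2-SVP in the gas phase, and a barrier is counted from the reactant at its lowest located minimum. In the calculation, going from the methoxy member to the 2-furyl member lowers the barrier in electronic energy above the reactant at its lowest located minimum at ωB97M-V/def2-TZVP//B3LYP-D3(BJ)/def2-SVP in the gas phase by 3.9 kcal/mol, from 19.3 kcal/mol to 15.4 kcal/mol.

Next come the structures at the top of those barriers. Bond orders are Wiberg bond orders in the IAO basis and charges are IAO charges, at B3LYP-D3(BJ)/def2-SVP. The varied group stands on C2. The bond to ask about now is Si4-C2, the new bond to that carbon, and the plain way to begin is to measure both reacting bonds at each saddle point. The methoxy saddle point has lengths of 2.13 Å for Si4-C2 and 2.24 Å for Si4-C3 at the transition state of the methoxy member. The 2-furyl saddle point has lengths of 2.16 Å for Si4-C2 and 2.20 Å for Si4-C3 at the transition state of the 2-furyl member. The two members are about the same in the Si4-C2 distance, the charge on Si4 and the charge on C3, all at the transition state.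

Then turn to the breaking bond, the tie to C3. Si4-C3 at the transition state of the 2-furyl member, 2.20 Å, is shorter than that bond at the transition state of the methoxy member, 2.24 Å.

How evenly are the two bonds changing at the top? At the transition state of the 2-furyl member, Si4-C3 and Si4-C2 are about equally far along. Placed along the whole step, the transition state of the methoxy member is late, while the transition state of the 2-furyl member is central.

Anyone who put a new group on C2 will want to see the charge on that very carbon. The charge on C2 at the transition state of the 2-furyl member, -0.11 e, is more negative than that at the transition state of the methoxy member, 0.09 e.

Then the far end of the step. Each product carries the silyl group and the varied group on C2: `COC1([SiH3])C=CC=C1` for methoxy and `[SiH3]C1(c2ccco2)C=CC=C1` for 2-furyl. How does each product sit against its starting material? The reaction energy in electronic energy between the separate, relaxed molecules of the two sides at ωB97M-V/def2-TZVP//B3LYP-D3(BJ)/def2-SVP in the gas phase for the 2-furyl member, 6.0 kcal/mol, is lower than that for the methoxy member, 14.1 kcal/mol.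

For a second reading of the two barriers, the barrier in electronic energy above the reactant at its lowest located minimum at B3LYP-D3(BJ)/def2-SVP in the gas phase for the methoxy member, 20.9 kcal/mol, is higher than that for the 2-furyl member, 18.2 kcal/mol.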